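Which bonds have to be made and broken, atom by atom, can be read from the reaction as drawn: `F[C:2](=[CH2:6])[CH:4]=[O:8].C1CO[CH:1]=[CH:5]C1>>F[C:2]1=[CH:4][O:8][C@H:5]2CCCO[C@H:1]2[CH2:6]1`.

As drawn, from left to right, this step is a hetero-Diels-Alder reaction of a heterodiene with an alkene.

The heterodiene is an unsaturated aldehyde of three carbons. C4 is the aldehyde carbon, double-bonded to O8, and it is joined to C2, which carries the fluorine and is double-bonded to the methylene end C6. The alkene is a six-membered ring with one ring oxygen; its double bond is C1-C5, with C1 bonded to the ring oxygen and C5 to a ring methylene. On the product side, C6-C1 forms and O8-C5 forms, one new bond at each end of the heterodiene. No bond breaks outright. C6-C2, C4-O8 and C1-C5 each drop to a single bond, and C2-C4 rises to a double bond. The product holds two six-membered rings that share C1-C5. The new ring runs through C2, C4, O8, C5, C1 and C6, with the fluorine on the alkene carbon C2. C1 and C5 are stereocentres, each with one hydrogen, and each is drawn with a defined configuration. C1 bears the original ring oxygen and C5 bears O8.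

Reaction energies are differences between the separate, relaxed molecules of the two sides; the energies are electronic, in the gas phase; one set of geometries, optimised at B3LYP-D3(BJ)/def2-SVP, serves both levels. This step's reaction energy is -16.9 kcal/mol at B3LYP/def2-SVP and -23.9 kcal/mol at B3LYP-D3(BJ)/def2-SVP, a shift of -7.0 kcal/mol. In this class, with 174 steps counted, shifts run from -8.8 kcal/mol to -5.6 kcal/mol in eight cases of ten, with a median of -6.8 kcal/mol; this step, one of those counted, lies inside that span. As to a further step of the class, take 6.8 kcal/mol off the value at B3LYP/def2-SVP, and the result estimates its reaction energy at B3LYP-D3(BJ)/def2-SVP; the margin is 2.0 kcal/mol, as far as that span reaches from the median; that margin is on the change of level alone. Worked on this step, -16.9 kcal/mol less 6.8 kcal/mol makes -23.7 kcal/mol; the calculation at B3LYP-D3(BJ)/def2-SVP has -23.9 kcal/mol, 0.2 kcal/mol away, inside the margin.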